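`O=[C:1]1[CH:6]=[C:2](C(F)(F)F)[C@@H:7]1Cl`

Which of the bonds C1-C7, C1-C6, C6-C2 and C2-C7 have to be made or broken in `O=[C:1]1[CH:6]=[C:2](C(F)(F)F)[C@@H:7]1Cl>>O=[C:1]=[CH:6]/[C:2](C(F)(F)F)=[CH:7]\Cl`?

The step drawn here, read from left to right, is an electrocyclic ring opening of a cyclobutenone to a vinylketene.

What is the molecule on the left? It is a ketone whose carbonyl carbon belongs to a four-membered ring of carbon atoms, and the ring holds one carbon-carbon double bond. The ring runs C1, C6, C2, C7 and back to C1, with the double bond at C6-C2.

What is the molecule on the right? It has no ring: it is an open chain of four carbon atoms, with the ketene carbon C1 at one end and C7 at the other.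

Which bonds are gone, and which are new? C1-C7 breaks, and that opens the ring. C1-C6 rises to a double bond, C2-C7 rises to a double bond, and C6-C2 drops to a single bond.

What sits at the reacting atoms? C1 carries the oxygen, C6 one hydrogen, C2 the trifluoromethyl group, and C7 one hydrogen and the chlorine. C7 is drawn as a stereocentre on the left; on the right it is a doubly bonded carbon, and its double bond is drawn with a defined geometry.

Both levels are run on one set of geometries, from B3LYP-D3(BJ)/def2-SVP; reaction energies are differences between the reactant and the product, each at its lowest located minimum; all energies are electronic energies in the gas phase.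

At B3LYP-D3(BJ)/def2-SVP this step's reaction energy is -10.4 kcal/mol; at ωB97M-V/def2-TZVP it is -7.1 kcal/mol: a shift of +3.3 kcal/mol.

Among the 919 steps counted for this class, the same change of level shifts the reaction energy by +2.6 kcal/mol in the median, by +1.2 kcal/mol to +4.1 kcal/mol in eight of ten; this step is among those counted and lies inside that span.

As to a further step of the class, add 2.6 kcal/mol to its reaction energy at B3LYP-D3(BJ)/def2-SVP to estimate the one at ωB97M-V/def2-TZVP, give or take 1.5 kcal/mol (how far the span above reaches from its median); such a margin covers the move from one level to the other and says nothing of the error left at the second.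

Applied to this step, the rule turns -10.4 kcal/mol into -7.8 kcal/mol (plus 2.6 kcal/mol), where ωB97M-V/def2-TZVP gives -7.1 kcal/mol; the difference, 0.7 kcal/mol, is inside the margin.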